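Bonds to make and break in `[CH3:7][OH:6].COC[C:3](CC(C)C)=[O:5]>>[CH2:7]=[O:6].COC[C@H:3](CC(C)C)[OH:5]`: H7-C3 and H6-O5 form, H7-C7 and O6-H6 break. As drawn, from left to right, this step is an uncatalysed transfer of two hydrogens from an alcohol to a carbonyl group.

Left side first. The alcohol `[CH3:7][OH:6]` is methanol. Its carbon, C7, bears O6 and three hydrogens, and H7 is one of those three. O6 bears C7 and H6. Note to self: the two hydrogens that change partners, H7 and H6, start on neighbouring atoms of one molecule. The other two hydrogens on C7 stay put through the step.

The partner `COC[C:3](=[O:5])CC(C)C` is an open-chain ketone. Its carbonyl carbon C3 holds O5 by a double bond and carries two different carbon groups: on one side a methylene bearing a methoxy group, on the other an isobutyl group, which is a methylene leading to a carbon with two methyl groups. C3 bears no hydrogen, and neither does O5. The two atoms that take up hydrogen, C3 and O5, are neighbours as well. Keep the list of reacting atoms straight: H6, H7, C3, O5, O6 and C7. The methoxy oxygen and the isobutyl branch have no bond among the changes.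

On the right, C7-O6 rises to a double bond, which gives formaldehyde, `[CH2:7]=[O:6]`. C3-O5 drops to a single bond, which gives the secondary alcohol `COC[C@@H:3]([OH:5])CC(C)C`, where C3 now bears the former H7 and O5 now bears the former H6. C3 has four different substituents in this product, and it is drawn as one configuration at that stereocentre.

Geometries from B3LYP-D3(BJ)/def2-SVP; on them electronic energies in the gas phase, barriers from the separated molecules. +9.0 kcal/mol: by so much this step's barrier moves from B3LYP-D3(BJ)/def2-SVP, 22.3 kcal/mol, to ωB97M-V/def2-TZVP, 31.3 kcal/mol. The class's own record, 75 steps computed alike: a median move of +9.1 kcal/mol, eight of ten from +8.6 kcal/mol to +9.8 kcal/mol: this step lies inside that span. What to allow for on a next step of this class computed alike: 0.7 kcal/mol around the barrier at B3LYP-D3(BJ)/def2-SVP with the class's median added, as in eight of ten or more of these steps. On this step itself 22.3 kcal/mol with the median added gives 31.4 kcal/mol, 0.1 kcal/mol from the 31.3 kcal/mol at ωB97M-V/def2-TZVP: within that allowance; without the median added the miss is 9.0 kcal/mol; this step is one of the 75 steps counted.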